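Start with the two molecules as drawn. One is carbon monoxide, `[C-:6]#[O+:5]`, with the formal negative charge on C6 and the positive one on O5. The other is `C=C[C:4](=O)[N:3](N)O`. Its carbonyl carbon C4 carries a vinyl group on one side and the nitrogen N3 on the other, and N3 itself bears an amino group and a hydroxyl group. The product is `C=C[C:4](=O)[C:6](=[O:5])[N:3](N)O`, where C6 now stands between C4 and N3.

Reading the two drawings against each other, the carbon of carbon monoxide is inserted into the amide link. The bond N3-C4 breaks. The bonds C4-C6 and N3-C6 form. In the product C6 holds its oxygen O5 as a second carbonyl group, next to the one on C4, and the vinyl, amino and hydroxyl groups are carried through unchanged.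

At the saddle point, three of the four labelled atoms form a ring, and one bond that changes lies outside that ring.

The saddle point and the minima on both sides of it were optimised at B3LYP-D3(BJ)/def2-SVP in the gas phase. Every other level named below is a single point on those structures. Two questions are open for somebody who wants to quote a barrier for this insertion. How high is the barrier at each level? By how much does each number differ from the one at the level of the geometries?

For what comes next, energies are given in electronic energy at B3LYP-D3(BJ)/def2-SVP in the gas phase, unless something else is named, and a barrier is counted from the separated molecules. For this step, the barrier in electronic energy above the separated molecules in the gas phase, always with the saddle point and the minima on both sides as optimised at B3LYP-D3(BJ)/def2-SVP, comes to 50.2 kcal/mol at B3LYP-D3(BJ)/def2-SVP, 53.6 kcal/mol at B3LYP/def2-SVP, 57.3 kcal/mol at M06-2X/def2-TZVP and 57.1 kcal/mol at ωB97M-V/def2-TZVP.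

Now the differences against the level of the geometries, in the same order of levels. In electronic energy in the gas phase, the change from B3LYP-D3(BJ)/def2-SVP to B3LYP/def2-SVP//B3LYP-D3(BJ)/def2-SVP raises the barrier, counted from the separated molecules, by 3.4 kcal/mol. In electronic energy in the gas phase, the change from B3LYP-D3(BJ)/def2-SVP to M06-2X/def2-TZVP//B3LYP-D3(BJ)/def2-SVP raises the barrier, counted from the separated molecules, by 7.1 kcal/mol. In electronic energy in the gas phase, the change from B3LYP-D3(BJ)/def2-SVP to ωB97M-V/def2-TZVP//B3LYP-D3(BJ)/def2-SVP raises the barrier, counted from the separated molecules, by 6.9 kcal/mol.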